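`C[N+:3]([B-:2](F)(F)[CH2:5][C:7](c1cccc(C#N)c1)=[CH2:8])=[CH2:1]>>C[N:3]([B:2](F)F)[CH2:1][CH2:8][C:7](c1cccc(C#N)c1)=[CH2:5]`

`C[N+:3]([B-:2](F)(F)[CH2:5][C:7](c1ccc(C#N)cc1)=[CH2:8])=[CH2:1]>>C[N:3]([B:2](F)F)[CH2:1][CH2:8][C:7](c1ccc(C#N)cc1)=[CH2:5]`

Each of the two reactions drawn here, read from left to right, is a transfer of the allyl group from boron to the imine carbon within the adduct of an allylborane with an imine, over a ring of six, giving an aminoborane.

One substituent position separates the two drawings: that of the cyano group on the aryl ring. In the 3-cyanophenyl member it stands meta to the ring carbon bonded to C7, two ring bonds away; in the 4-cyanophenyl member it stands para to that carbon, three ring bonds away. The rest of the drawing is common to both. C7 carries the aryl ring, a double bond to the terminal methylene C8 and a single bond to the methylene C5. C5 is bonded to boron B2, which also holds two fluorines and carries a formal negative charge. B2 is bonded to nitrogen N3, formally positive, which bears a methyl group and a double bond to the methylene C1, the imine carbon. The six atoms C1, N3, B2, C5, C7 and C8 make up the ring of the transfer. Reading left to right, C8-C1 forms and C5-B2 breaks. C8-C7 drops to a single bond, C7-C5 rises to a double bond, and N3-C1 drops to a single bond. C7 keeps its three neighbours, and the aryl ring stays on it, so the cyano group sits on no reacting atom and next to none. Each product is a neutral aminoborane: N3 holds the methyl group, B2 with its two fluorines, and C1, and the chain runs on through C8 to C7, which now ends in the terminal methylene C5.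

The zero of both barriers is the reactant at its lowest located minimum; all barriers here are electronic energies in the gas phase; a gap is called only where it is larger than 1.0 kcal/mol; one set of geometries, from B3LYP-D3(BJ)/def2-SVP, serves both levels.

At M06-2X/def2-TZVP the calculation gives 17.2 kcal/mol for the 3-cyanophenyl member and 16.1 kcal/mol for the 4-cyanophenyl member: the two lie 1.1 kcal/mol apart, and the 4-cyanophenyl member has the lower barrier.

At ωB97M-V/def2-TZVP the barrier is 18.0 kcal/mol for the 3-cyanophenyl member and 17.3 kcal/mol for the 4-cyanophenyl member; at 0.7 kcal/mol apart the two are too close to call.

Between M06-2X/def2-TZVP and ωB97M-V/def2-TZVP the two barriers move by +0.8 kcal/mol (the 3-cyanophenyl member) and +1.2 kcal/mol (the 4-cyanophenyl member); the gap, the 4-cyanophenyl member's barrier less the 3-cyanophenyl member's, goes from -1.1 kcal/mol to -0.7 kcal/mol: a move of 0.4 kcal/mol.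

Among 101 counted pairs that 97 reactions of the class form, barriers move by 0.9 kcal/mol in the median, gaps by 0.2 kcal/mol, each taken without its sign; in eight of ten pairs the gap moves by 0.4 kcal/mol at most; 78 of the pairs have a gap that is called at M06-2X/def2-TZVP: at ωB97M-V/def2-TZVP the order is kept in 76 of these, turned round in none and too close to call in 2; the count takes in this pair too.

When a further pair of the class is taken up, carry the gap over from M06-2X/def2-TZVP to ωB97M-V/def2-TZVP unchanged and allow 0.4 kcal/mol, which covers eight cases of ten; against a gap's 0.2 kcal/mol, a barrier's own median move is 0.9 kcal/mol: twice as much or more; what is counted is what the change of level does to a pair's gap, not the error of either level.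

The gap of this pair moves by 0.4 kcal/mol, which lies within the 0.4 kcal/mol that covers eight cases of ten; the 4-cyanophenyl member has the lower barrier at M06-2X/def2-TZVP; at ωB97M-V/def2-TZVP the two are too close to call.

How often such an estimate holds was counted on some computed cases of the class; for further cases it may hold less often.

The members are compared by their boat transition states, and the chair ones are left out.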